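I start with what is drawn. The diene is `N#C[C:8]([CH:6]=[CH2:5])=[CH2:3]`. Its ends, C3 and C5, are both methylene carbons. The cyano group sits on C8, an inner carbon, and C6 next to it bears only hydrogen. The partner is `CN1C(=O)[CH:4]=[CH:7]C1=O`. C4 and C7 are joined by a double bond inside the imide ring. Each of the two has a carbonyl group beside it, and the nitrogen bears a methyl group.

Now the bonds. C5-C4 forms. C3-C7 forms. C5-C6 drops to a single bond, and C8-C3 drops to a single bond. C4-C7 drops to a single bond as well. C6-C8 rises to a double bond. The reacting atoms make a ring of six atoms at the saddle point. I write the whole change out once: `N#C[C:8]([CH:6]=[CH2:5])=[CH2:3].CN1C(=O)[CH:4]=[CH:7]C1=O>>CN1C(=O)[C@H:4]2[CH2:5][CH:6]=[C:8](C#N)[CH2:3][C@H:7]2C1=O`.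

Where is the fork? The changing bonds are the same in both paths. The paths go by the names endo and exo. The endo path ends in `CN1C(=O)[C@H]2CC=C(C#N)C[C@H]2C1=O`. The exo path ends in `CN1C(=O)[C@H]2CC(C#N)=CC[C@H]2C1=O`. These products are mirror images, and each path gives both enantiomers.

What would one say from the structures alone? The forecaster reasoned that overlap between the imide carbonyl groups and the inner carbons of the diene should help the endo arrangement. It reasoned that the cyano group on C8 could add a polar attraction toward the imide oxygen atoms there. The forecaster thought that two plain methylene ends would leave neither arrangement pressed for room. It thought that the more compact endo arrangement should also profit from attraction between the two unsaturated fragments. The forecaster expected that the endo path would have the lower barrier, with the kind of gap it thought usual for an imide partner and an open diene.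

I need energies now, and I fix the convention: unless something else is named, an energy here is an electronic energy at ωB97M-V/def2-TZVP on geometries from B3LYP-D3(BJ)/def2-SVP in the gas phase, and a barrier is counted from the separated molecules. On the order of the two barriers: the blind forecast that the endo path would have the lower barrier holds: the barrier in electronic energy above the separated molecules at ωB97M-V/def2-TZVP//B3LYP-D3(BJ)/def2-SVP in the gas phase on the exo path, 15.3 kcal/mol, is higher than that on the endo path, 11.9 kcal/mol. As for the size of the gap, the blind forecast of 1.8 kcal/mol for the gap by which the endo path would lie below the other, both barriers taken in electronic energy above the separated molecules at ωB97M-V/def2-TZVP//B3LYP-D3(BJ)/def2-SVP in the gas phase, came out 1.6 kcal/mol too small, which counts as a hit.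

I commit to the verdict of the calculation. The barrier in electronic energy above the separated molecules at ωB97M-V/def2-TZVP//B3LYP-D3(BJ)/def2-SVP in the gas phase of the endo path lies 3.4 kcal/mol below that of the exo path. In the computed set, the endo path is favoured over the exo path, of the paths computed.

What sets the two saddle points apart? I look at how far the bonds have come, and I fix the meaning of the term: by bond order is meant the Wiberg bond order in the IAO basis, at B3LYP-D3(BJ)/def2-SVP. On the position along the path, the transition state is early in both paths. Side by side, the two paths are about the same in the mean share of their change in bond order that the two forming bonds have made, the share of its change in bond order that C5-C4 has made, the share of its change in bond order that C3-C7 has made and the synchronicity, all at the transition state.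

Next question: where do the two paths end in energy? For the products, the reaction energy in electronic energy between the separate, relaxed molecules of the two sides at ωB97M-V/def2-TZVP//B3LYP-D3(BJ)/def2-SVP in the gas phase on the exo path, -50.1 kcal/mol, is higher than that on the endo path, -51.8 kcal/mol. Enantiomers have the same energy, so this gap can only come from the conformers computed.

My last check is the gap at the level of the geometries themselves. There, the barrier in electronic energy above the separated molecules at B3LYP-D3(BJ)/def2-SVP in the gas phase on the endo path, 4.5 kcal/mol, is lower than that on the exo path, 8.4 kcal/mol.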